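`Fc1c(F)c(F)c([N+:4](=[CH2:8])[CH-:1]/[CH:7]=[CH:3]\[CH3:6])c(F)c1F>>Fc1c(F)c(F)c([N:4]([CH3:8])/[CH:1]=[CH:7]\[CH:3]=[CH2:6])c(F)c1F`

`c1cncc([N+:4](=[CH2:8])[CH-:1]/[CH:7]=[CH:3]\[CH3:6])c1>>c1cncc([N:4]([CH3:8])/[CH:1]=[CH:7]\[CH:3]=[CH2:6])c1`

The two reactions drawn here belong to one class: read from left to right, each is a [1,6] shift of hydrogen from a methyl group, cis to the dipole on the far carbon of the vinyl group, to the methylene end of a vinyl azomethine ylide, giving an N-methyl-1-aminodiene.

The single change between the two structures is the group on N4: a pentafluorophenyl ring in the pentafluorophenyl member, a 3-pyridyl ring in the 3-pyridyl member. The pentafluorophenyl ring bears five fluorine atoms, one on each carbon other than the carbon bonded to N4. In the 3-pyridyl ring, one ring carbon separates the ring nitrogen from the carbon bonded to N4. The remaining atoms are the same in both reactants. N4 carries the formal positive charge, a double bond to the methylene carbon C8, and a single bond to C1, which carries the formal negative charge. C1 is bonded to C7, C7 is double-bonded to C3, and C3 bears the methyl carbon C6, which holds H6. In both members, H6-C6 breaks and H6-C8 forms. C6-C3 rises to a double bond, as does C7-C1; C3-C7 drops to a single bond, as does N4-C8. The changed group is bonded directly to N4, which is next to C8 and four bonds from C6 along the chain. N4 itself is an atom of neither H6-C6 nor H6-C8. Each product is a neutral amine: N4 bears the ring, the methyl group at C8, and the diene chain of C1, C7, C3 and C6, which ends in a methylene group at C6.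

A barrier means, for both members, the height above the reactant at its lowest located minimum; no structure is optimised anew for the other kind of energy: geometries and harmonic frequencies are those of B3LYP-D3(BJ)/def2-SVP; the level B3LYP-D3(BJ)/def2-SVP and the gas phase apply to every barrier here; two barriers that lie 1.0 kcal/mol or less apart count as too close to call; a free energy here means 298.15 K and an ideal gas at 1 atm for every molecule. In electronic energy, the pentafluorophenyl member has a barrier of 3.8 kcal/mol and the 3-pyridyl member one of 5.2 kcal/mol; between the two lies a gap of 1.4 kcal/mol, the pentafluorophenyl member being the lower. In free energy the calculation gives 4.8 kcal/mol for the pentafluorophenyl member and 5.5 kcal/mol for the 3-pyridyl member: the two lie 0.7 kcal/mol apart, too close to call. The change from electronic energy to free energy moves the pentafluorophenyl member's barrier by +1.0 kcal/mol and the 3-pyridyl member's by +0.3 kcal/mol; the gap, the 3-pyridyl member's barrier less the pentafluorophenyl member's, goes from +1.4 kcal/mol to +0.7 kcal/mol: a move of 0.7 kcal/mol. Across 41 counted pairs of 49 reactions in this class, by size, the median move is 0.5 kcal/mol for a barrier and 0.4 kcal/mol for a gap, and eight gaps of ten move by 1.0 kcal/mol or less; counted over the 23 pairs whose gap is called in electronic energy: the same order in free energy in 17, the other order in none, too close to call in 6; this pair is one of those counted. For a further pair of this class, take the gap in electronic energy as the estimate of the gap in free energy, usually to within 1.0 kcal/mol; a single barrier moves further, though by less than twice as much: 0.5 kcal/mol in the median against 0.4 kcal/mol; the 1.0 kcal/mol comes from the spread of the gaps' moves and says nothing of the error of the harmonic treatment. With 0.7 kcal/mol, the move of this pair's gap lies within the allowance of 1.0 kcal/mol; the pentafluorophenyl member has the lower barrier in electronic energy; in free energy the two are too close to call.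

How often such an estimate holds was counted on some computed cases of the class; for further cases it may hold less often.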